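What actually happens to each atom when these two molecules meet: `C[N:7]=[C:9]=Nc1ccccn1.C[C:8](=[O:4])[OH:1]>>C[NH:7]/[C:9](=N/c1ccccn1)[O:4][C:8](C)=[O:1]`?

Good question, and the drawing already tells us a lot, so let us read it slowly before we turn to any calculation. Partner A is `C[N:7]=[C:9]=Nc1ccccn1`, which bears N7 and C9, and partner B is `C[C:8](=[O:4])[OH:1]`, which bears O1, O4, H1 and C8. In partner A, C9 stands between two nitrogen atoms and carries a double bond to each. N7 bears a methyl group, and the other nitrogen bears a pyridine ring. In partner B, C8 bears a methyl group, a double bond to O4 and a single bond to O1, and O1 holds H1.

Now compare this with the product side.

The step drawn here, read from left to right, is an addition of a carboxylic acid to a carbodiimide over a ring of six, giving the O-acylisourea.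

N7-H1 and C9-O4 form, and O1-H1 breaks. Alongside these changes, N7-C9 drops to a single bond, O4-C8 drops to a single bond, and C8-O1 rises to a double bond. O4, the oxygen joined to C9 in the product, is the one drawn with the double bond in partner B, while O1 is the oxygen that gives up its hydrogen.

That leaves some open questions. Does H1 cross over while O4 is still distant from C9, or do all of these changes run at once? Which partner gives up electrons? And what does the climb cost?

Take the transition state. Its structure, with a single imaginary frequency of 731i cm-1, has 1.20 Å for N7-H1 and 2.09 Å for C9-O4 and 1.29 Å for O1-H1 at the transition state. Set those beside the ends of the path: it starts from an O1-H1 distance of 1.00 Å at the reactant end of the path and closes with an N7-H1 distance of 1.02 Å at the product end of the path and a C9-O4 distance of 1.40 Å.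

A second yardstick is the bond order. The bond orders are of Wiberg's kind, in the IAO basis and the charges are IAO charges, at B3LYP-D3(BJ)/def2-SVP. How far has each bond come at the saddle point? N7-H1 has covered 55% of the way to its product bond order at the transition state, and O1-H1 has covered 56% of the way to its product bond order. C9-O4 has covered 25% of the way to its product bond order. Put in sequence, along the path O1-H1 changes before C9-O4, and along the path O1-H1 and N7-H1 change together.

Where does that place the saddle point between the two ends? The saddle point is central, with a synchronicity of 0.77 at the transition state. As for the course of the reaction, the path runs in one stage.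

Which partner gives electrons? Partner A has given up 0.18 e of charge at the transition state, and partner B has taken up 0.18 e of charge at the transition state.

Now for the height of the climb. Unless something else is named, barriers are counted from the complex of the two partners and given in free energy (harmonic, 1 atm), in the gas phase, at ωB97M-V/def2-TZVP//B3LYP-D3(BJ)/def2-SVP. The calculation gives a barrier that comes to 16.1 kcal/mol above the complex of the two partners, in free energy (harmonic, 1 atm) at ωB97M-V/def2-TZVP//B3LYP-D3(BJ)/def2-SVP in the gas phase.

What does it cost to bend each partner into shape? The electronic distortion energy of partner A at B3LYP-D3(BJ)/def2-SVP in the gas phase, 20.0 kcal/mol, is smaller than that of partner B, 34.4 kcal/mol. The 20.0 kcal/mol of electronic energy to distort partner A, the 34.4 kcal/mol of electronic energy to distort partner B and the electronic interaction energy of -50.0 kcal/mol between them add up to the barrier of 4.4 kcal/mol in electronic energy above the separated molecules at B3LYP-D3(BJ)/def2-SVP in the gas phase.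

Where does the step end? The path arrives at a reaction energy that comes to -7.8 kcal/mol between the minima at the two ends of the path, in free energy (harmonic, 1 atm) at ωB97M-V/def2-TZVP//B3LYP-D3(BJ)/def2-SVP in the gas phase.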